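Two bonds to make in `COC(=O)[c:9]1[n:7][n:2][cH:5][n:3][n:8]1.C[C:6]#[C:1]Br>>COC(=O)[C@:9]12[N:7]=[N:2][C@H:5]([N:3]=[N:8]1)[C:6](C)=[C:1]2Br`: C9-C1 and C5-C6, and none on the drawn list breaks. Reading the labels with care, C9 carries the ester group and C5 its hydrogen, while C1 carries the bromine and C6 the methyl group. The six-membered ring of the starting azine has four nitrogens, and C9 and C5 are linked through two nitrogen pairs, N7 and N2 on one side and N8 and N3 on the other. In the drawn product, C9-N7, C9-N8, N2-C5 and N3-C5 are single bonds, while N7-N2 and N8-N3 are double bonds. C1-C6 is triple in the alkyne and double in the product. As drawn, from left to right, this step is a Diels-Alder reaction of an azine with an alkyne.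

The saddle point and the minima on both sides were optimised at B3LYP-D3(BJ)/def2-SVP in the gas phase, and every other level here is a single point on those geometries. What remains open: how high is the barrier at the geometry's own level, and how far does the number differ from one level to another?

What follows is electronic energy at B3LYP-D3(BJ)/def2-SVP in the gas phase, with each barrier counted from the separated molecules, wherever nothing else is named. The climb to the saddle point comes out as a barrier of 13.5 kcal/mol above the separated molecules, in electronic energy at B3LYP-D3(BJ)/def2-SVP in the gas phase. For the whole step, the calculation finds a reaction energy that comes to -44.1 kcal/mol between the separate, relaxed molecules of the two sides, in electronic energy at B3LYP-D3(BJ)/def2-SVP in the gas phase.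

Next comes the same basis set with the dispersion term taken off. The climb there comes out as a barrier of 24.6 kcal/mol above the separated molecules, in electronic energy at B3LYP/def2-SVP//B3LYP-D3(BJ)/def2-SVP in the gas phase. The whole step has a reaction energy that comes to -33.1 kcal/mol between the separate, relaxed molecules of the two sides, in electronic energy at B3LYP/def2-SVP//B3LYP-D3(BJ)/def2-SVP in the gas phase. At B3LYP-D3(BJ)/def2-SVP, in electronic energy, the D3(BJ) dispersion term lowers the barrier, counted from the separated molecules, by 11.1 kcal/mol.

Three levels remain, each with another functional and another basis set than the geometry's own. The first of them gives a barrier of 18.8 kcal/mol above the separated molecules, in electronic energy at M06-2X/def2-TZVP//B3LYP-D3(BJ)/def2-SVP in the gas phase. For the whole step, it has a reaction energy that comes to -40.4 kcal/mol between the separate, relaxed molecules of the two sides, in electronic energy at M06-2X/def2-TZVP//B3LYP-D3(BJ)/def2-SVP in the gas phase. In shift terms, set against B3LYP-D3(BJ)/def2-SVP, M06-2X/def2-TZVP//B3LYP-D3(BJ)/def2-SVP raises the barrier, counted from the separated molecules, by 5.3 kcal/mol; both barriers are in electronic energy in the gas phase.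

The second of them has a barrier of 18.0 kcal/mol above the separated molecules, in electronic energy at ωB97M-V/def2-TZVP//B3LYP-D3(BJ)/def2-SVP in the gas phase. Reactants and product are separated by a reaction energy that comes to -44.7 kcal/mol between the separate, relaxed molecules of the two sides, in electronic energy at ωB97M-V/def2-TZVP//B3LYP-D3(BJ)/def2-SVP in the gas phase. As a shift, set against B3LYP-D3(BJ)/def2-SVP, ωB97M-V/def2-TZVP//B3LYP-D3(BJ)/def2-SVP raises the barrier, counted from the separated molecules, by 4.5 kcal/mol; both barriers are in electronic energy in the gas phase.

Last on my list, the saddle point stands at a barrier of 21.4 kcal/mol above the separated molecules, in electronic energy at ωB97X-D/def2-TZVP//B3LYP-D3(BJ)/def2-SVP in the gas phase. The whole step has a reaction energy that comes to -41.0 kcal/mol between the separate, relaxed molecules of the two sides, in electronic energy at ωB97X-D/def2-TZVP//B3LYP-D3(BJ)/def2-SVP in the gas phase. And the shift: set against B3LYP-D3(BJ)/def2-SVP, ωB97X-D/def2-TZVP//B3LYP-D3(BJ)/def2-SVP raises the barrier, counted from the separated molecules, by 7.9 kcal/mol; both barriers are in electronic energy in the gas phase.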